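The bonds to make and break, in `C/C(N)=[N+:6](/[O-:4])[CH3:3]>>C/C(N)=[N:6]/[O:4][CH3:3]`: which of C3-N6 and C3-O4 is made, and which is broken? A carbon-oxygen bond forms and a carbon-nitrogen bond breaks: this step and the other members of its class, steps that start from one molecule, taken from a public data set and computed anew, share this pattern of bonds. The sorting looks at the changing bonds and at which of them share an atom, at nothing beyond in the molecule; the members hold up to 10 non-hydrogen atoms.

What do you see on the left? One molecule, neutral overall, with two formal charges inside it. Take N6. It carries the positive charge and has three neighbours: O4, the methyl carbon C3 and, through a double bond, a carbon that bears a methyl group and an amino group. O4 carries the negative charge, and N6 is its only neighbour. And C3? It holds three hydrogens, and its one bond to a non-hydrogen atom is C3-N6, the bond that breaks. You can see that the two changing bonds share C3, and that O4 and C3 are both bonded to N6. Where is C3 on the right? On O4: C3-O4 is the new bond. O4 now bears C3 and N6 and no formal charge. N6 has two neighbours, O4 and the carbon of its double bond, and it bears no formal charge either.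

In this class one molecule passes through the saddle point; its barriers here are measured from the minimum at the reactant end of the path, at B3LYP-D3(BJ)/def2-SVP, on that level's own geometries and harmonic frequencies, the gas ideal at 1 atm, 298.15 K. The Gibbs free energy of activation is the electronic barrier plus the changes in zero-point energy and thermal enthalpy, plus the entropy term, which is minus the temperature times the change in entropy. This step's barrier: 68.9 kcal/mol in electronic energy, 66.9 kcal/mol in free energy; the correction is -2.0 kcal/mol. Four in five of 137 counted steps of the class show a correction from -3.4 kcal/mol to -0.6 kcal/mol, median -2.3 kcal/mol; this step's correction lies inside that range. With only the electronic barrier of a further step in hand: take off 2.3 kcal/mol, keep 1.7 kcal/mol as margin; at least four of five counted steps lay inside. Here: 66.6 kcal/mol with the median correction, 66.9 kcal/mol by the calculation: 0.3 kcal/mol apart, inside the margin.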